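The forecaster's first thought on seeing `CN1C=CC(O)N1` was that a ring like this would come apart as the reverse of a dipole adding to an alkyne. Let us put the labelled reaction on the board, `C[N:3]1[CH:4]=[CH:9][CH:6](O)[NH:1]1>>C/[N:3]=[NH+:1]/[CH-:6]O.[CH:4]#[CH:9]`, and read it ourselves. The reactant is a ring of five atoms: N1, N3, C4, C9 and C6. N3 carries the methyl group, C6 carries the hydroxyl group, and C4 and C9 share the double bond. Two ring bonds are lost, namely C6-C9 breaks and N3-C4 breaks. What remains is `C/[N:3]=[NH+:1]/[CH-:6]O`, drawn with a positive charge on N1 and a negative charge on C6, and beside it `C#C`.

Now the reasoning toward the guesses. The forecaster reasoned that two sigma bonds would be traded for one pi bond in the alkyne and a delocalised dipole, so the fragmentation should cost a great deal of energy. It reasoned that the alkyne would gain little stabilisation as a leaving partner. The forecaster thought that the hydroxyl group and the methyl group would give the dipole only limited help. A high barrier was therefore expected. The forecaster argued that a step so costly in energy should have a late transition state, one that would look like the dipole plus the alkyne in its electron distribution. On the two lengths, the forecaster judged the carbon-carbon contact to be the stronger and more covalent of the two, so C6-C9 should be the less stretched bond. The forecaster pictured the nitrogen end as wanting its lone pair back, so N3-C4 was expected to be stretched further.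

The RGD1 data set reports no path followed from this saddle point at a DFT level; it assigned the saddle point to this reaction with a trained classifier. The saddle point and the energies are the set's: electronic energies at B3LYP-D3/TZVP in the gas phase, each side as the set optimised it, each molecule on its own. Ours, at B3LYP-D3(BJ)/def2-SVP on the set's geometries, are the bond orders (Wiberg, IAO basis) and the IAO charges.

We take geometry before energy. For the carbon-carbon contact the optimised saddle point has a C6-C9 distance of 2.37 Å at the transition state. The forecast of 2.15 Å for C6-C9 came out 0.22 Å too short. Across the ring, at the nitrogen end, we find an N3-C4 distance of 2.31 Å. On that distance, the forecast of 2.35 Å for N3-C4 came out 0.04 Å too long, which counts as a hit.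

How much bonding is left in these two contacts? In bond orders, the bond order of C6-C9 at the transition state, 0.25, and that of N3-C4, 0.26, are about the same. Set against the reactant and the products, C6-C9 stands at 76% of its change in bond order at the transition state, and N3-C4 stands at 77% of its change in bond order. The other changing bonds belong on the board as well: N1-N3 goes from single to double in the drawing, and the calculation assigns a bond order of 1.35 for C6-N1 (drawn single on both sides, but part of the delocalised dipole) and a bond order of 2.66 for C4-C9. Where does that place the saddle point between the two sides? The blind forecast that the transition state would be late holds: the saddle point is late.

Then the energies, and we write them one under the other. Splitting the ring into its two fragments comes with a reaction energy of 73.5 kcal/mol. For the way back, dipole and alkyne closing the ring again, there is a 3.3 kcal/mol reverse barrier above the separate products. In the forward direction the calculation gives a barrier of 76.9 kcal/mol above the reactant. As for the height of that climb, the blind forecast of 48.0 kcal/mol for the barrier came out 28.9 kcal/mol too low.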